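The ethyl member: `CCC(CC)[S@@H+:1][SiH2-:3]>>CCC(CC)[S:1][SiH3:3]`. The methoxymethyl member: `COCC(COC)[S@@H+:1][SiH2-:3]>>COCC(COC)[S:1][SiH3:3]`. Read from left to right, both reactions drawn here are of one class: each is a shift of a hydrogen from sulfur to silicon in the Lewis adduct of a silylene with a single thiol molecule, the second half of the insertion into the S-H bond, computed in the gas phase.

Same core in both reactions: S1 carries H1, a positive formal charge and a secondary alkyl carbon, and it is bonded to Si3, which has two hydrogens of its own and a negative formal charge. H1 shifts across that pair: Si3-H1 forms and S1-H1 breaks. The bond between S1 and Si3 is drawn single on both sides. Now the change between the two. It sits on the alkyl carbon bonded to S1, which has one hydrogen and two identical arms. In the ethyl member, each arm is an ethyl group. In the methoxymethyl member, each arm is a methoxymethyl group, with an oxygen between the methylene and the methyl. So the varied arms stand one atom away from S1, on a carbon next to the reacting atoms. Products: neutral sulfides, with S1 bonded to the alkyl carbon and to Si3, now a silyl group with three hydrogens.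

Every barrier below is an electronic energy in the gas phase; both levels use one set of geometries, optimised at B3LYP-D3(BJ)/def2-SVP; a gap is called only where it is larger than 1.0 kcal/mol; both members' barriers are counted from the reactant at its lowest located minimum. The barriers at B3LYP-D3(BJ)/def2-SVP are 16.3 kcal/mol for the ethyl member and 17.8 kcal/mol for the methoxymethyl member; the gap is 1.5 kcal/mol, and the lower barrier is the ethyl member's. At ωB97M-V/def2-TZVP, the ethyl member has a barrier of 20.0 kcal/mol and the methoxymethyl member one of 22.8 kcal/mol: the two lie 2.8 kcal/mol apart, and the ethyl member has the lower barrier. From B3LYP-D3(BJ)/def2-SVP to ωB97M-V/def2-TZVP the ethyl member's barrier moves by +3.7 kcal/mol and the methoxymethyl member's by +5.0 kcal/mol; the methoxymethyl member's barrier less the ethyl member's makes a gap of +1.5 kcal/mol before the change and of +2.8 kcal/mol after, a move of 1.3 kcal/mol. With 123 pairs of 117 reactions of this class counted, the same change of level moves a barrier by 3.8 kcal/mol in the median and a pair's gap by 0.5 kcal/mol, sizes without sign; eight of ten gaps move by 0.9 kcal/mol or less; of the 50 pairs whose gap is called at B3LYP-D3(BJ)/def2-SVP, the order at ωB97M-V/def2-TZVP is the same in 42, the reverse in none and too close to call in 8; this pair is one of those counted. When a further pair of the class is taken up, the estimate of the gap at ωB97M-V/def2-TZVP is the gap at B3LYP-D3(BJ)/def2-SVP, to within 0.9 kcal/mol in eight cases of ten; against a gap's 0.5 kcal/mol, a barrier's own median move is 3.8 kcal/mol: twice as much or more; none of these numbers says how accurate either level is. This pair's gap moves by 1.3 kcal/mol, beyond the allowance of 0.9 kcal/mol; the pair's order holds: the ethyl member has the lower barrier at B3LYP-D3(BJ)/def2-SVP and at ωB97M-V/def2-TZVP.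

How often such an estimate holds was counted on some computed cases of the class; for further cases it may hold less often.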